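Study notes, one elimination step. The forecaster could see the structures, the bonds that change, the level, the medium and what was being asked, and it saw none of the numbers of the calculation. All of its reasoning starts from the drawing, and these notes start there as well.

The step as drawn: `CS[C:2](=[S:7])[O:5][C:6]1(C(F)(F)F)CC[CH2:8]1>>CS[C:2]([SH:7])=[O:5].FC(F)(F)[C:6]1=[CH:8]CC1`.

The step drawn here, read from left to right, is a Chugaev elimination.

Reading the left side: there is a four-membered carbon ring. C6 in that ring carries the trifluoromethyl group and O5, and its ring neighbour C8 carries H8. O5 links C6 to C2, and C2 holds S7 as a thiocarbonyl sulfur, along with a methylthio group. On the right side, S7 bears the former H8, C2 bears O5 as a carbonyl oxygen, and the four-membered ring has a double bond between C6 and C8. So H8-S7 forms, H8-C8 breaks and C6-O5 breaks. C8-C6 rises to a double bond, O5-C2 rises to a double bond, and C2-S7 drops to a single bond. The reacting atoms H8, S7, C2, O5, C6 and C8 make up a ring of six atoms at the transition state.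

The forecaster reasoned that a tertiary C6 would normally lower this kind of barrier. It thought some positive charge would rest on C6 at the transition state, and it expected alkyl groups to help there. It argued that the trifluoromethyl group on C6 would work against that cationic character. A second cost was expected from the new double bond inside the four-membered ring, with part of that cost present at the transition state already. The forecaster concluded that the barrier would lie somewhat above that of a simple tertiary case. It pictured C6-O5 stretched past a single bond at the transition state. It pictured H8 partway across from C8 to S7. It assumed fairly even progress in cyclic transition states of this type, and it judged that this one would be central.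

Now the calculation. Energies are given in electronic energy with zero-point energy at M06-2X/def2-TZVP//B3LYP-D3(BJ)/def2-SVP in the gas phase and a barrier is counted from the reactant at its lowest located minimum, unless something else is named. The overall balance of the step comes out as an 11.0 kcal/mol reaction energy in electronic energy with zero-point energy between the separate, relaxed molecules of the two sides at M06-2X/def2-TZVP//B3LYP-D3(BJ)/def2-SVP in the gas phase.

How high is the saddle point? One set of structures, the saddle point and the minima on both sides as optimised at B3LYP-D3(BJ)/def2-SVP, gives a barrier in electronic energy with zero-point energy above the reactant at its lowest located minimum in the gas phase of 31.9 kcal/mol at B3LYP-D3(BJ)/def2-SVP, 41.6 kcal/mol at M06-2X/6-31G(d), 34.1 kcal/mol at PBE0-D3(BJ)/def2-SVP, 36.7 kcal/mol at ωB97X-D/def2-TZVP and 40.6 kcal/mol at M06-2X/def2-TZVP. The blind forecast of 38.0 kcal/mol for the barrier in electronic energy with zero-point energy above the reactant at its lowest located minimum at M06-2X/def2-TZVP//B3LYP-D3(BJ)/def2-SVP in the gas phase was 2.6 kcal/mol too low.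

A side check with a polar continuum: the barrier, counted from the reactant at its lowest located minimum, falls by 2.0 kcal/mol on the way from the gas phase into the SMD (solvation model based on density) continuum model of acetonitrile, at B3LYP-D3(BJ)/def2-SVP, in electronic energy. The same check with the other solvent: the barrier, counted from the reactant at its lowest located minimum, moves by 0.9 kcal/mol on the way from the gas phase into a conductor-like polarizable continuum model of toluene, at B3LYP-D3(BJ)/def2-SVP, in electronic energy: the two values count as about the same.

On to the geometry, starting with the carbon-oxygen bond that breaks. The optimised structures have a C6-O5 distance of 1.43 Å at the reactant end of the path and a C6-O5 distance of 2.10 Å at the transition state. The forecast of 2.05 Å for C6-O5 was 0.05 Å too short, which counts as a hit.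

Now the sulfur end of the hydrogen transfer. The path gives an H8-S7 distance of 1.35 Å at the product end of the path and an H8-S7 distance of 1.75 Å at the transition state. The forecast of 1.68 Å for H8-S7 was 0.07 Å too short, which counts as a hit. At the carbon end of the transfer, the path has an H8-C8 distance of 1.09 Å at the reactant end of the path and an H8-C8 distance of 1.26 Å at the transition state.

Lengths only go so far, so bond orders come in here. For these notes, by bond order is meant the Wiberg bond order in the IAO basis, by charge the IAO charge, at B3LYP-D3(BJ)/def2-SVP. The bonds being made and broken stand at an H8-S7 bond order of 0.36 at the transition state, an H8-C8 bond order of 0.55 and a C6-O5 bond order of 0.27. Of the two bonds that break, the bond order of C6-O5 at the transition state, 0.27, is smaller than that of H8-C8, 0.55. Around the rest of the reacting ring, the saddle point has a C8-C6 bond order of 1.31 at the transition state, an O5-C2 bond order of 1.52 and a C2-S7 bond order of 1.26.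

For the two heteroatoms in the ring, the charges go side by side. O5 carries a charge of -0.30 e on O5 at the reactant end of the path and a charge of -0.43 e on O5 at the transition state. S7 carries a charge of -0.19 e on S7 at the reactant end of the path and a charge of -0.15 e on S7 at the transition state.

How far has each bond come? For the hydrogen, H8-S7 has covered 36% of the way to its product bond order, and H8-C8 has covered 41% of the way to its product bond order. For the carbon-oxygen bond, C6-O5 has covered 70% of the way to its product bond order. Setting these against each other, at the transition state, H8-C8 and H8-S7 are about equally far along, and C6-O5 is further along than H8-C8 at the transition state. The progress of the bonds is thus less even than the forecaster assumed. Over the whole path, along the path the bonds change in one stage. Pooling the bonds, on average the three forming and breaking bonds stand at 49% of their change in bond order at the transition state.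

On where the saddle point sits along the path: the blind forecast that the transition state would be central holds: the transition state is central.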